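`CCc1cccc[c:5]1[O:7]/[C:6](C)=[N:4]/C`

Notes to self on this step. C5 is the ring carbon that carries O7, and the ring position next to it carries an ethyl group. O7 links C5 to C6. C6 bears a methyl group and is double-bonded to N4, and N4 bears a methyl group of its own. As drawn: `CCc1cccc[c:5]1[O:7]/[C:6](C)=[N:4]/C>>CCc1cccc[c:5]1[N:4](C)[C:6](C)=[O:7]`. As drawn, from left to right, this step is a Chapman rearrangement. So C5-N4 forms and C5-O7 breaks, O7-C6 rises to a double bond, and C6-N4 drops to a single bond.

From the structures one would expect the lone pair of N4 to reach for C5 across the C6 bridge, with C5 going partly tetrahedral and the ring taking up negative charge. The forecaster reasoned that the tight cyclic arrangement, the lost conjugation and an unactivated ring would all add to the barrier. The ethyl group next to C5 should push it slightly further. The forecaster argued that the strong carbonyl of the amide would keep the transition state from being late, and it expected a position roughly midway, with both partial bonds of intermediate length. The forecaster reasoned that electrons would flow into the ring first, so C5-N4 would form ahead of the loss of C5-O7. No true intermediate should survive with such a ring, so the path should run in one stage.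

Now the path. What follows is electronic energy at B3LYP-D3(BJ)/def2-SVP in the gas phase wherever nothing else is named, with each barrier counted from the minimum at the reactant end of the path. Also, the bond orders are of Wiberg's kind, in the IAO basis.

Where does the transition state lie? The transition state comes at 47% of the stretch of the path in which the bonds change. The atom to look at there is C5. At C5, 47% into the stretch of the path in which the bonds change, the electronic energy at B3LYP-D3(BJ)/def2-SVP in the gas phase stands at 41.2 kcal/mol above the minimum at the reactant end of the path; C5-N4 is 1.87 Å long (bond order 0.49), C5-O7 is 1.76 Å long (0.54). On where it sits, the blind forecast that the transition state would be central holds: judged by how far the bond changes have come at the transition state, 47% on average (under 40% early, over 60% late), the transition state is central; the per cent of the stretch says where it lies on the way, which is another measure.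

How high is this climb? The calculation sets it at a barrier in electronic energy above the minimum at the reactant end of the path at ωB97M-V/def2-TZVP//B3LYP-D3(BJ)/def2-SVP in the gas phase that comes to 42.5 kcal/mol. The path itself carries a barrier in electronic energy above the minimum at the reactant end of the path at B3LYP-D3(BJ)/def2-SVP in the gas phase that comes to 41.2 kcal/mol. The blind forecast of 42.0 kcal/mol for the barrier in electronic energy above the minimum at the reactant end of the path at B3LYP-D3(BJ)/def2-SVP in the gas phase lies 0.8 kcal/mol over the calculated value and counts as a hit.

Do C5-N4 and C5-O7 change together or one after the other? C5-N4 reaches half of its change at 48% of the stretch of the path in which the bonds change, and C5-O7 reaches half of its change at 51% of that stretch. As to the sequence, the blind forecast that C5-N4 would change before C5-O7 along the path stays open: the calculation does not settle it.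

Then C5-N4 and C5-O7 once more: 75% into the stretch of the path in which the bonds change, the electronic energy at B3LYP-D3(BJ)/def2-SVP in the gas phase stands at 26.5 kcal/mol above the minimum at the reactant end of the path; C5-N4 is 1.67 Å long (bond order 0.81), C5-O7 is 2.00 Å long (0.18). The point at 75% of that stretch is not the path's end: its energy stands 44.5 kcal/mol above the minimum at the product end of the path. Overall the step has a reaction energy in electronic energy between the minima at the two ends of the path at B3LYP-D3(BJ)/def2-SVP in the gas phase that comes to -18.0 kcal/mol. The blind forecast that the path would run in one stage holds: along the path the bonds change in one stage.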